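`COC(=O)C[C:4]1=[C:5](C(F)(F)F)[N:8](C)[C:1](=[O:9])[C:3]1=O>>COC(=O)C[C:4](/[C:5](C(F)(F)F)=[N:8]/C)=[C:3]=O.[C-:1]#[O+:9]`

`CC(=O)N(C)[C:4]1=[C:5](C(F)(F)F)[N:8](C)[C:1](=[O:9])[C:3]1=O>>CC(=O)N(C)[C:4](/[C:5](C(F)(F)F)=[N:8]/C)=[C:3]=O.[C-:1]#[O+:9]`

Taken from left to right as drawn, each of the two reactions is a loss of carbon monoxide from a pyrrole-2,3-dione to an imidoylketene.

The single change between the two structures is the group on C4: a (methoxycarbonyl)methyl group in the (methoxycarbonyl)methyl member, an acetyl(methyl)amino group in the acetyl(methyl)amino member. The (methoxycarbonyl)methyl group is bound to C4 through its methylene carbon, the acetyl(methyl)amino group through its nitrogen. The left-hand side of each reaction is one molecule with a five-membered ring. The atoms N8, C1, C3, C4 and C5 make up that ring, with carbonyl groups at C1 and C3. The right-hand side holds two molecules: an open-chain imidoylketene and carbon monoxide. In both members N8-C1 and C1-C3 break, so the ring is gone, and C1 and O9 form the carbon monoxide, in which C1-O9 rises to a triple bond. N8-C5 rises to a double bond, the imine of the product. C3-C4 rises to a double bond, part of the ketene unit. C4-C5 drops to a single bond. On both sides the group is bound to C4, and C4 is itself an atom whose bonds change, as an end of C3-C4 and of C4-C5. On the left-hand side C1 and N8 stand two bonds from C4; on the right-hand side N8 still does, and C1 belongs to the other molecule.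

The four reaction energies are electronic energies, computed at B3LYP-D3(BJ)/def2-SVP; which member has the lower, that is the more negative, reaction energy is said only for differences above 1.0 kcal/mol; in the solvent model no structure is relaxed again: reactants and products stand as optimised in the gas phase; either member's reaction energy is a difference between the separate, relaxed molecules of the two sides: right-hand side less left-hand side. The reaction energies in the gas phase are 40.8 kcal/mol (the (methoxycarbonyl)methyl member) and 39.7 kcal/mol (the acetyl(methyl)amino member); the acetyl(methyl)amino member's reaction energy is the lower of the two, by 1.1 kcal/mol. In a conductor-like polarizable continuum model of acetonitrile, 43.1 kcal/mol is computed as the reaction energy of the (methoxycarbonyl)methyl member, 42.7 kcal/mol as that of the acetyl(methyl)amino member: too close to call, the difference being 0.4 kcal/mol. The difference, the acetyl(methyl)amino member's reaction energy less the (methoxycarbonyl)methyl member's, is what a formal exchange would cost or give: the acetyl(methyl)amino member's reaction forwards together with the (methoxycarbonyl)methyl member's backwards. Putting the conductor-like model of acetonitrile in place of the gas phase shifts the (methoxycarbonyl)methyl member's reaction energy by +2.3 kcal/mol and the acetyl(methyl)amino member's by +3.0 kcal/mol; the difference between the two changes by 0.7 kcal/mol, from -1.1 kcal/mol to -0.4 kcal/mol. For this class the count runs over 252 pairs, which draw on 158 reactions: the median shift of a reaction energy is 4.5 kcal/mol in size, the median change of a difference 0.7 kcal/mol; eight in ten differences change by 1.5 kcal/mol or less; ranking is possible in the gas phase for 196 pairs: in the conductor-like model of acetonitrile the ranking comes out the same in 174, opposite in 2, too close to call in 20; the pairs counted for the class include this pair. For one more pair from the class, the difference in the gas phase is kept as the estimate in the conductor-like model of acetonitrile, with 1.5 kcal/mol either way covering eight cases out of ten; the ranking is kept in 174 of 196 ranked pairs; for a single reaction energy the median shift is 4.5 kcal/mol: at least twice a difference's 0.7 kcal/mol; the counts compare one setting with the other and give no verdict on the continuum model. For this pair the rule is off by 0.7 kcal/mol, a miss within the 1.5 kcal/mol that covers eight pairs in ten; and a ranking is possible in the gas phase (the acetyl(methyl)amino member lower) but not in the conductor-like model of acetonitrile.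

How often such an estimate holds was counted on some computed cases of the class; for further cases it may hold less often.

With the geometries unchanged, a better level, ωB97M-V/def2-TZVP, gives gas-phase reaction energies of +30.5 kcal/mol for the (methoxycarbonyl)methyl member and +30.1 kcal/mol for the acetyl(methyl)amino member.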